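Let us begin with what the forecaster could see: the structures, the bonds that change, the level, the medium and the question. What it could not see was any number from the calculation. You start from the same place, so look at the reaction: `CN1[CH2:8][C:2](c2ccc(Br)cc2)=[C:5](C)[CH2:4]1>>Cn1[cH:8][c:2](-c2ccc(Br)cc2)[c:5](C)[cH:4]1.[H][H]`. What can you read off it?

The drawn ring has five members. Going round from the nitrogen, which carries a methyl group, you meet C8, C2, C5 and C4. C2 bears the bromophenyl group, C5 bears a methyl group, and C2-C5 is drawn as a double bond. C8 and C4 each carry two hydrogens, and the two that matter are H8 on C8 and H4 on C4.

The step drawn here, read from left to right, is a loss of dihydrogen from a five-membered ring (a 1,4-elimination across the ring).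

So H8-C8 and C4-H4 break and H8-H4 forms. In the drawn product, C8-C2 gains double-bond character, C5-C4 gains double-bond character and C2-C5 drops to a single bond.

How high should the barrier be? The forecaster reasoned that making the ring aromatic would supply a large driving force. It argued that two strong carbon-hydrogen bonds would still have to loosen at once in a cyclic array. It thought the nitrogen lone pair would help by feeding electrons into the forming aromatic system. It expected the methyl group and the bromophenyl group to help through conjugation and mild donation. The forecaster concluded that the barrier would lie a little under that of the all-carbon case.

And the transition state? The forecaster expected both carbon-hydrogen bonds to be strongly stretched and nearly equal in length. It reasoned that the driving force would pull the saddle toward the reactant, and that the stretching of the bonds would pull it the other way. The forecaster concluded that the transition state would be central.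

Now turn to the calculation. Barriers are counted from the minimum at the reactant end of the path; unless something else is named they are given in free energy (low modes after Grimme, 1 atm), in the gas phase, at ωB97M-V/def2-TZVP//B3LYP-D3(BJ)/def2-SVP. How high is the saddle? On the geometries optimised at B3LYP-D3(BJ)/def2-SVP, the saddle point's and those of the minima on both sides, the barrier in free energy (low modes after Grimme, 1 atm) above the minimum at the reactant end of the path in the gas phase comes to 41.4 kcal/mol at B3LYP-D3(BJ)/def2-SVP, 45.7 kcal/mol at B3LYP/6-31G(d), 45.9 kcal/mol at M06-2X/6-31G(d), 40.7 kcal/mol at PBE0-D3(BJ)/def2-TZVP and 43.8 kcal/mol at ωB97M-V/def2-TZVP. The blind forecast of 42.0 kcal/mol for the barrier in free energy (low modes after Grimme, 1 atm) above the minimum at the reactant end of the path at ωB97M-V/def2-TZVP//B3LYP-D3(BJ)/def2-SVP in the gas phase lies 1.8 kcal/mol under the calculated value and counts as a hit. The two ends of the path are separated by a -2.2 kcal/mol reaction energy in free energy (low modes after Grimme, 1 atm) between the minima at the two ends of the path at ωB97M-V/def2-TZVP//B3LYP-D3(BJ)/def2-SVP in the gas phase. The path has a single stage.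

What happens to the breaking bonds? Take H8-C8. The calculation has an H8-C8 distance of 1.12 Å at the reactant end of the path and an H8-C8 distance of 1.50 Å at the transition state. The forecast of 1.44 Å for H8-C8 is 0.06 Å shorter than the calculated value and counts as a hit.

Now look at the other side of the ring, at C4-H4. Here the optimised structures have a C4-H4 distance of 1.12 Å at the reactant end of the path and a C4-H4 distance of 1.52 Å at the transition state. The forecast of 1.46 Å for C4-H4 is 0.06 Å shorter than the calculated value and counts as a hit.

What about the new bond? For H8-H4 you find an H8-H4 distance of 1.11 Å and an H8-H4 distance of 0.76 Å at the product end of the path.

How does the saddle move? The optimised structure has a single imaginary frequency of 1627i cm-1. Of the stretching of the three forming and breaking bonds in the imaginary mode, H8-H4 makes up 58%. On each of the other two bonds, the same mode gives one share: of the stretching of the three forming and breaking bonds in the imaginary mode, H8-C8 makes up 21%, and of the stretching of the three forming and breaking bonds in the imaginary mode, C4-H4 makes up 21%.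

Now for the electrons. By bond order is meant the Wiberg bond order in the IAO basis, by charge the IAO charge, at B3LYP-D3(BJ)/def2-SVP. At the saddle the three reacting bonds have a bond order of 0.40 for H8-H4 at the transition state, a bond order of 0.48 for H8-C8 and a bond order of 0.47 for C4-H4. Inside the ring you see a bond order of 1.17 for C8-C2, a bond order of 1.20 for C5-C4 and a bond order of 1.55 for C2-C5.

What do the charges on one side of the ring do? For the departing hydrogen you have H8 with a charge of 0.09 e at the reactant end of the path and H8 with a charge of -0.02 e at the transition state. For its carbon you have C8 with a charge of -0.13 e at the reactant end of the path and C8 with a charge of -0.09 e at the transition state.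

Where on the path does the saddle stand? H8-H4 has covered 40% of the way to its product bond order. H8-C8 has covered 47% of the way to its product bond order. C4-H4 has covered 49% of the way to its product bond order. C4-H4 and H8-C8 are about equally far along at the transition state, and the step has a synchronicity of 0.94 at the transition state. The three forming and breaking bonds have made 45% of their change in bond order on average at the transition state. The blind forecast that the transition state would be central holds: this is a central transition state.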